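When one group on a diene is exchanged across five members of a single ring closure, which other computed quantity moves along with the barrier? The fluoro member sets out the reaction with its reacting atoms labelled: `F[C:4]([CH:8]=[CH2:7])=[CH2:9].O=[N+]([O-])/[CH:3]=[CH:2]/C(F)(F)F>>O=[N+]([O-])[C@H:3]1[CH2:9][C:4](F)=[CH:8][CH2:7][C@@H:2]1C(F)(F)F`. All five members share this bond change. Two bonds form, C7-C2 and C9-C3, and no bond breaks as drawn. The reacting atoms form a ring of six atoms. In the drawn product, C8-C4 rises to a double bond, C7-C8 drops to a single bond, C4-C9 drops to a single bond and C2-C3 drops to a single bond.

The partner of the diene does not vary. In `O=[N+]([O-])/[CH:3]=[CH:2]/C(F)(F)F`, C3 carries the nitro group and C2 carries the trifluoromethyl group. What varies is the group on C4, an inner carbon of the diene, bonded to C8 and to C9. C9 is thus a direct neighbour of the varied position and one of the two diene carbons that take up a new bond, whereas C7, the other such carbon, is reached from C4 through C8. The five dienes can be grouped by the atom that joins the group to C4. Three carry a halogen there: the fluoro member, the bromo member with `C=CC(=C)Br` and the chloro member with `C=CC(=C)Cl`. The methyl member, `C=CC(=C)C`, has a carbon at that place, and the methoxy member, `C=CC(=C)OC`, has an oxygen that carries a methyl group.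

How high is the barrier in each case, then, and how wide is the spread? Here the level is ωB97M-V/def2-TZVP//B3LYP-D3(BJ)/def2-SVP in the gas phase, energies are told in electronic energy and a barrier is measured from the separated molecules, save where something else is named. The members are compared by their exo transition states, and the endo ones are left out. Setting the first two names of the comparison side by side, the barrier in electronic energy above the separated molecules at ωB97M-V/def2-TZVP//B3LYP-D3(BJ)/def2-SVP in the gas phase for the fluoro member, 13.9 kcal/mol, is higher than that for the methyl member, 11.9 kcal/mol. For a second pair, the barrier in electronic energy above the separated molecules at ωB97M-V/def2-TZVP//B3LYP-D3(BJ)/def2-SVP in the gas phase for the chloro member, 12.9 kcal/mol, and that for the methoxy member, 13.4 kcal/mol, are about the same. The bromo diene meets a 12.7 kcal/mol barrier in electronic energy above the separated molecules at ωB97M-V/def2-TZVP//B3LYP-D3(BJ)/def2-SVP in the gas phase for the bromo member. The series covers a range of 2.0 kcal/mol between the lowest and the highest value of the barrier in electronic energy above the separated molecules at ωB97M-V/def2-TZVP//B3LYP-D3(BJ)/def2-SVP in the gas phase in the series. A second set of barriers covers a range of 2.4 kcal/mol between the lowest and the highest value of the barrier in electronic energy above the separated molecules at B3LYP-D3(BJ)/def2-SVP in the gas phase in the series.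

With the barriers in place, the quantities can be taken one at a time. Does the reaction energy move from member to member along with the barrier? In rising order of the reaction energy in electronic energy between the separate, relaxed molecules of the two sides at ωB97M-V/def2-TZVP//B3LYP-D3(BJ)/def2-SVP in the gas phase: the methyl member, -55.6 kcal/mol, and the bromo member, -55.0 kcal/mol, and the methoxy member, -54.9 kcal/mol, and the chloro member, -54.8 kcal/mol, about the same; the fluoro member, -53.7 kcal/mol.

How far have the two new bonds come at the saddle point? Bond orders are Wiberg bond orders in the IAO basis and charges are IAO charges, at B3LYP-D3(BJ)/def2-SVP. The transition state is early in all five members. The two forming bonds have made 32% of their change in bond order on average at the transition state of the fluoro member, and the two forming bonds have made 32% of their change in bond order on average at the transition state of the methyl member. The two forming bonds have made 32% of their change in bond order on average at the transition state of the bromo member, and the two forming bonds have made 32% of their change in bond order on average at the transition state of the chloro member. The two forming bonds have made 34% of their change in bond order on average at the transition state of the methoxy member.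

How evenly do the two bonds change? The calculation arrives at a synchronicity of 0.84 at the transition state of the fluoro member and a synchronicity of 0.81 at the transition state of the methyl member. Next come a synchronicity of 0.86 at the transition state of the bromo member and a synchronicity of 0.86 at the transition state of the chloro member. The methoxy diene gives a synchronicity of 0.86 at the transition state of the methoxy member.

One further quantity sits right beside the varied group. C9 is bonded to C4 in every member. What charge does C9 carry at the transition state from member to member? In rising order of the charge on C9 at the transition state: the methoxy member, -0.33 e; the fluoro member, -0.30 e; the bromo member, -0.26 e, and the chloro member, -0.26 e, and the methyl member, -0.25 e, about the same.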